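Bonds to make and break, labels as in `CO[C:1](C)=[C:8]=O.C[C:9]1=[CH:3]C1>>CO[C@@:1]1(C)[C:8](=O)[C@H:3]2C[C@@:9]12C`. The step drawn here, read from left to right, is a [2+2] cycloaddition of a ketene with an alkene to a cyclobutanone. On the left stands the ketene `CO[C:1](C)=[C:8]=O`: C8 carries the oxygen and is double-bonded to C1, and C1 carries a methoxy group and a methyl group. Its partner `C[C:9]1=[CH:3]C1` is a methylcyclopropene, a ring of three carbons with the double bond C3-C9, a methyl group on C9, one hydrogen on C3 and a methylene carbon as the third ring member. On the right stands one molecule, `CO[C@@:1]1(C)[C:8](=O)[C@H:3]2C[C@:9]21C`. New on this side are C1-C9 and C8-C3. C1-C8 drops to a single bond, and C3-C9 drops to a single bond; no pair of bonded atoms comes apart. The four-membered ring runs C1, C8, C3, C9, with the ketone at C8, and it shares C3-C9 with the ring of three carbons. The product is drawn with a set configuration at C1, C3 and C9, each of them bonded to four different groups.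

Reaction energies are differences between the separate, relaxed molecules of the two sides; the geometries come from B3LYP-D3(BJ)/def2-SVP and stay the same at both levels; the comparison is of electronic energies in the gas phase. This step's reaction energy reads -55.1 kcal/mol at B3LYP/def2-SVP and -62.8 kcal/mol at B3LYP-D3(BJ)/def2-SVP; the shift is -7.7 kcal/mol. Over 85 counted steps of this class, shifts run from -7.5 kcal/mol to -5.0 kcal/mol in eight cases of ten, with a median of -6.2 kcal/mol; this step is among those counted and lies under that span. With a further step of this class in hand, the class's rule gives its reaction energy at B3LYP-D3(BJ)/def2-SVP as the one at B3LYP/def2-SVP less 6.2 kcal/mol; the margin is 1.3 kcal/mol, that span's farthest reach from its median; what the margin covers is the shift's spread among the counted steps, not the error of either level. On this step: -55.1 kcal/mol less 6.2 kcal/mol gives -61.3 kcal/mol, against -62.8 kcal/mol at B3LYP-D3(BJ)/def2-SVP, 1.5 kcal/mol away, outside the margin.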